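Student: When someone quotes "the barrier" of this cycloaddition, which number do they mean?

Tutor: Let us begin with the two molecules as drawn. The first is `Br[c:2]1o[cH:5][cH:1][cH:6]1`, a five-membered ring with one oxygen. The bromine sits on C2, which is bonded to the ring oxygen and to C6. On the other side of that oxygen stands C5, which carries a hydrogen and is bonded to C1. The second molecule is `O=C[CH:7]=[CH2:9]`. Its aldehyde group sits on C7, and C9 is the methylene end of the double bond.

In the product `O=C[C@@H:7]1[C@@H:5]2O[C@@:2](Br)([CH:6]=[CH:1]2)[CH2:9]1` two bonds are new: C2-C9 forms and C5-C7 forms. C6-C1 rises to a double bond. C2-C6 drops to a single bond, C1-C5 drops to a single bond, and C9-C7 drops to a single bond. At the transition state the reacting atoms form a ring of six atoms, in the exo arrangement, with the aldehyde partner s-cis.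

That leaves your question in two parts. From which starting point is the height of this saddle point counted? And what does each level of theory give for the same geometries?

A convention is needed before any energy is named: barriers are counted from the separated molecules; unless something else is named they are given in electronic energy, in the gas phase, at ωB97M-V/def2-TZVP//B3LYP-D3(BJ)/def2-SVP. Under that convention the calculation finds a barrier in electronic energy above the separated molecules at ωB97M-V/def2-TZVP//B3LYP-D3(BJ)/def2-SVP in the gas phase that comes to 19.2 kcal/mol.

Now the starting point of the count, which can be chosen in a second way. The same saddle point then has a barrier in electronic energy above the complex of the two partners at ωB97M-V/def2-TZVP//B3LYP-D3(BJ)/def2-SVP in the gas phase that comes to 21.6 kcal/mol. How far apart do the two starting points lie? As optimised, counted from the complex of the two partners the barrier in electronic energy at B3LYP-D3(BJ)/def2-SVP in the gas phase is 4.3 kcal/mol higher than counted from the separated molecules. Keep basis-set superposition in mind: with a double-zeta basis, partners that sit close use each other's basis functions, so the complex and the saddle point both come out a few kcal/mol too low relative to the separated molecules.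

Then the level of theory, with nothing moved in the structures. Side by side, with the saddle point and the minima on both sides kept as optimised at B3LYP-D3(BJ)/def2-SVP, the barrier in electronic energy above the separated molecules in the gas phase comes to 15.2 kcal/mol at B3LYP-D3(BJ)/def2-SVP, 22.7 kcal/mol at B3LYP/6-31G(d), 18.7 kcal/mol at B3LYP-D3(BJ)/def2-TZVP, 19.4 kcal/mol at M06-2X/def2-TZVP and 19.2 kcal/mol at ωB97M-V/def2-TZVP. What does each change of method do to the number? For the first change, in electronic energy in the gas phase, the change from B3LYP-D3(BJ)/def2-SVP to B3LYP/6-31G(d)//B3LYP-D3(BJ)/def2-SVP raises the barrier, counted from the separated molecules, by 7.6 kcal/mol. With the functional kept, in electronic energy in the gas phase, the change from B3LYP-D3(BJ)/def2-SVP to B3LYP-D3(BJ)/def2-TZVP//B3LYP-D3(BJ)/def2-SVP raises the barrier, counted from the separated molecules, by 3.5 kcal/mol. Finally, in electronic energy in the gas phase, the change from B3LYP-D3(BJ)/def2-SVP to M06-2X/def2-TZVP//B3LYP-D3(BJ)/def2-SVP raises the barrier, counted from the separated molecules, by 4.3 kcal/mol.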